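`C[C@@H:2]1[C:6](C(F)(F)F)=[CH:1][CH2:5][S:9]1(=O)=O>>C/[CH:2]=[C:6](\C(F)(F)F)[CH:1]=[CH2:5].O=[S:9]=O`

`C[C@@H:2]1[C:6](Cl)=[CH:1][CH2:5][S:9]1(=O)=O>>C/[CH:2]=[C:6](\Cl)[CH:1]=[CH2:5].O=[S:9]=O`

As drawn, from left to right, either reaction is a cheletropic loss of sulfur dioxide from a 3-sulfolene to a diene.

The trifluoromethyl member and the chloro member start from the same kind of ring: five atoms, one sulfur and four carbons, with two oxygens double-bonded to the sulfur. Going round it, S9 is bonded to C2, which carries a methyl group and one hydrogen; C2 is bonded to C6; C6 is double-bonded to C1; C1 is bonded to the methylene carbon C5, and C5 closes the ring back to S9. In both members C2-S9 and C5-S9 break, and no bond forms between atoms that were apart. The double bonds of the carbon chain then shift: C2-C6 rises to a double bond, C1-C5 rises to a double bond, and C6-C1 drops to a single bond. The one change between the members is the group on C6: a trifluoromethyl group in the trifluoromethyl member, a chlorine atom in the chloro member. C6 holds neither of the two breaking bonds; it sits directly next to C2, which holds one. The products are sulfur dioxide, holding S9 with its two oxygens, and an open-chain diene with the methyl group on C2, the varied group on C6 and a methylene end at C5.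

The barriers are given in electronic energy, all of them at B3LYP-D3(BJ)/def2-SVP; both media use one set of geometries, optimised in the gas phase; a gap is called only where it is larger than 1.0 kcal/mol; both members' barriers are counted from the reactant at its lowest located minimum.

The barriers in the gas phase are 20.4 kcal/mol for the trifluoromethyl member and 19.2 kcal/mol for the chloro member; the gap is 1.2 kcal/mol, and the lower barrier is the chloro member's.

For the trifluoromethyl member the barrier in a conductor-like polarizable continuum model of acetonitrile is 21.5 kcal/mol, for the chloro member it is 19.9 kcal/mol; the gap is 1.6 kcal/mol, and the lower barrier is the chloro member's.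

With the change of medium the trifluoromethyl member's barrier moves by +1.1 kcal/mol and the chloro member's by +0.7 kcal/mol; the chloro member's barrier less the trifluoromethyl member's makes a gap of -1.2 kcal/mol before the change and of -1.6 kcal/mol after, a move of 0.4 kcal/mol.

Among 397 counted pairs that 293 reactions of the class form, a gap moves by 0.7 kcal/mol in the median where a barrier moves by 0.9 kcal/mol (sizes alone), and by 1.5 kcal/mol or less in eight pairs of ten; counted over the 225 pairs whose gap is called in the gas phase: the same order in the conductor-like model of acetonitrile in 173, the other order in 1, too close to call in 51; the count takes in this pair too.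

As for a further pair of this class, the gap in the conductor-like model of acetonitrile is estimated as the gap in the gas phase, plus or minus 1.5 kcal/mol in eight cases of ten; against a gap's 0.7 kcal/mol, a barrier's own median move is 0.9 kcal/mol: more, but not twice as much; how true the continuum model is lies outside these numbers.

Here the gap moves by 0.4 kcal/mol, which is within the allowance of 1.5 kcal/mol; and the order stands: the lower barrier is the chloro member's in the gas phase and in the conductor-like model of acetonitrile.

How often such an estimate holds was counted on some computed cases of the class; for further cases it may hold less often.

On the same geometries the more reliable ωB97M-V/def2-TZVP gives gas-phase barriers of 33.5 kcal/mol for the trifluoromethyl member and 32.7 kcal/mol for the chloro member.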